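Which bonds are made and broken in `c1ccc(O[C@@H:3]2[CH:7]=[CH:8][CH2:1]2)cc1>>c1ccc(O/[CH:3]=[CH:7]/[CH:8]=[CH2:1])cc1`, and what barrier does this step carry?

As drawn, from left to right, this step is an electrocyclic ring opening of a cyclobutene.

C3-C1 breaks. C3-C7 rises to a double bond, C8-C1 rises to a double bond, and C7-C8 drops to a single bond. The reactant holds a ring of four carbon atoms, C3, C7, C8 and C1, in that order around the ring. C7 and C8 share the ring's double bond, while C3 and C1 are its two saturated carbons, joined to each other by C3-C1. All four bonds of the ring take part in the step, and every bond outside the ring stays as drawn. Reactant and product are isomers: every atom of the one stands in the other.

C3 is the substituted ring carbon. It bears one hydrogen and a phenoxy group, attached through the oxygen, and it is drawn as a stereocentre of defined configuration. The phenyl ring of that group carries no further substituent. C1 is a methylene carbon with two hydrogens, and C7 and C8 bear one hydrogen each. The phenoxy group therefore stands on one end of the bond that breaks, and the other end, C1, is unsubstituted.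

The product is an open chain of the same four carbons, with double bonds at C3-C7 and C8-C1, joined through C7-C8. C3 now carries the phenoxy group and one hydrogen on a double bond drawn trans, with the oxygen and C8 on opposite sides, and C1 stands as a terminal methylene group.

Both barriers count from the reactant at its lowest located minimum, at B3LYP-D3(BJ)/def2-SVP in the gas phase, with geometries and harmonic frequencies of that level; in this class one molecule passes through the saddle point. The energy that vibrations keep at absolute zero, the zero-point energy, differs between starting point and saddle point: that difference is added. This reaction's barrier: 27.0 kcal/mol in electronic energy, 25.4 kcal/mol with zero-point energy; the correction is -1.6 kcal/mol. In the 208 reactions counted for this class the median correction is -1.8 kcal/mol, four in five from -2.1 kcal/mol to -1.6 kcal/mol. What to try on a further reaction of the class: take off 1.8 kcal/mol, allow a margin of 0.3 kcal/mol; at least four cases in five stayed inside that. What the median correction gives here, 25.2 kcal/mol, misses the computed 25.4 kcal/mol by 0.2 kcal/mol: inside the margin.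

How often such an estimate holds was counted on some computed cases of the class; for further cases it may hold less often.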